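Bonds to make and break, on this drawing `C/[C:8](=[CH:6]/[CH:5]=[N:2]/c1ccco1)[O:9][SiH:3](C)C>>C[C:8](/[CH:6]=[CH:5]\[N:2](c1ccco1)[SiH:3](C)C)=[O:9]`: N2-Si3 is the new bond and O9-Si3 is lost. As drawn, from left to right, this step is a 1,5-shift of a silyl group from oxygen to nitrogen.

Notes for later, left-hand molecule first. It is a silyl enol ether and an imine joined in one open chain of five atoms, running O9, C8, C6, C5, N2, with the silicon on the O9 end. The right-hand molecule is its isomer: a ketone and an enamine in that same chain, with the silicon on the N2 end.

The group that changes place is a dimethylsilyl group: Si3 carries two methyl groups and one hydrogen. The chain ends differ too. C8 carries a methyl group, and N2 carries a furyl ring, attached through the ring carbon next to the ring oxygen.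

Now the drawn bonds along the chain. C8-O9 rises to a double bond. C6-C8 drops to a single bond. C5-C6 rises to a double bond. N2-C5 drops to a single bond.

Then the drawn double-bond geometry. On the left, O9 and C5 stand cis across C6-C8, and the furyl ring stands trans to C6 across N2-C5. On the right, C8 and N2 stand cis across C5-C6.

Both reaction energies are differences between the reactant and the product, each at its lowest located minimum, product side less reactant side; in this class one molecule becomes another; the level is B3LYP-D3(BJ)/def2-SVP in the gas phase, for geometries and harmonic frequencies too. For this step the calculation gives a reaction energy of 4.7 kcal/mol in electronic energy and of 5.3 kcal/mol with zero-point energy: its correction is +0.6 kcal/mol. Zero-point energy is what vibrations hold even at absolute zero; no molecule is gained or lost here, so the correction reflects stiffer or softer vibrations, not more or fewer of them. Whatever the class, over 14,077 computed steps in which one molecule becomes another, the largest with 26 non-hydrogen atoms, the median of the corrections is 0.0 kcal/mol and four in five fall between -0.9 kcal/mol and +1.8 kcal/mol; a step of an unknown class can go by its electronic reaction energy alone, give or take 1.8 kcal/mol. In this class by itself 66 steps are counted: a median correction of +0.7 kcal/mol, with four in five from +0.3 kcal/mol to +1.0 kcal/mol; this step's own correction lies inside that range. The reaction energy with zero-point energy of a further step of this class is estimated by its electronic reaction energy plus 0.7 kcal/mol, the margin being 0.4 kcal/mol (how far that range reaches from its median); what the margin covers is the correction's spread, not the error of a reaction energy. Here the rule by the count of molecules leaves 4.7 kcal/mol as it stands, and the calculation gives 5.3 kcal/mol: a gap of 0.6 kcal/mol, inside that rule's margin of 1.8 kcal/mol. Worked with the class's median, 4.7 kcal/mol plus 0.7 kcal/mol comes to 5.4 kcal/mol, 0.1 kcal/mol from the computed 5.3 kcal/mol, inside the class's margin of 0.4 kcal/mol; of the two the class's rule lands nearer.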